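`C[Si](C)(C)O[C@@H:1]([O:2][CH:8]=[CH2:7])[CH:3]=[CH2:5]`

C7-C5 has to form and O2-C1 has to break. Those are the two bonds made and lost outright. Around them, C8-O2 rises to a double bond, C1-C3 rises to a double bond, C7-C8 drops to a single bond and C3-C5 drops to a single bond. The whole change is one reaction step, with one molecule going in and one coming out: `C[Si](C)(C)O[C@@H:1]([O:2][CH:8]=[CH2:7])[CH:3]=[CH2:5]>>C[Si](C)(C)O/[CH:1]=[CH:3]/[CH2:5][CH2:7][CH:8]=[O:2]`.

The reactant is `C=CO[C@@H](C=C)O[Si](C)(C)C`, with labels `C[Si](C)(C)O[C@@H:1]([O:2][CH:8]=[CH2:7])[CH:3]=[CH2:5]`. It is an open chain, and C1 is its stereocentre. C1 carries one hydrogen, the trimethylsilyloxy group, O2 and C3, so two oxygens sit on this one carbon. O2 carries the vinyl group made of C8 and C7, with C7 as the methylene end. C3 carries one hydrogen and is double-bonded to C5, the second methylene end. Reading along the reacting atoms gives C7, C8, O2, C1, C3, C5, a row of six with a methylene carbon at each end. At the transition state these six atoms make a ring. The trimethylsilyloxy group sits directly on C1 and is the only substituent on the six reacting atoms apart from hydrogens.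

The product is `C[Si](C)(C)O/C=C/CCC=O`, with labels `C[Si](C)(C)O/[CH:1]=[CH:3]/[CH2:5][CH2:7][CH:8]=[O:2]`. Its backbone is an unbranched chain of five carbons, and O2 is now the aldehyde oxygen on C8 at one end. At the other end, the trimethylsilyloxy group is still on C1, which is now an alkene carbon and no longer a stereocentre. As drawn, that group and C5 stand on opposite sides of the double bond between C1 and C3. C5 and C7 are two adjacent methylene groups in the middle of the chain. C1, C3 and C8 each keep their one hydrogen.

42 reactions that we have computed ourselves make up a card of this reaction's class: each, as drawn, a Claisen-type [3,3]-sigmatropic rearrangement of an allyl vinyl or allyl aryl ether, sulfide or amine, each with a path that joins its two ends; all of them are computed here along the path that passes through a boat-shaped saddle point and forms the new stereogenic double bond in the (E) form, and start from a 4-substituted allyl vinyl ether. At ωB97M-V/def2-TZVP//B3LYP-D3(BJ)/def2-SVP in the gas phase, all energies are electronic; a barrier counts from the minimum at the reactant end of the path. On the card the middle eight tenths of the barriers run from 32.3 kcal/mol to 36.5 kcal/mol, around a median of 34.6 kcal/mol. With each member left out in turn, the median of the others misses its barrier by 1.3 kcal/mol on the mean and comes within two kcal/mol for 76% of them. For this reaction the estimate, the median of the other members, is 34.6 kcal/mol. Calculated, the barrier is 32.3 kcal/mol. Among the card's barriers this one lies at the lower edge of the span that holds eight of ten. The estimate missed by 2.3 kcal/mol, too high; that is larger than the card's mean error of 1.3 kcal/mol. At the saddle point, for C7-C5 the card's middle eight tenths run from 2.45 Å to 2.62 Å, the card's estimate is 2.56 Å, the calculated length 2.55 Å; for O2-C1 the card's middle eight tenths run from 2.00 Å to 2.08 Å, the card's estimate is 2.02 Å, the calculated length 2.09 Å. The saddle point is central, judged by how far the bond changes have come.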